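The step in view has two molecules on the left of the arrow and one on the right: `C1CC[CH:2]=[N+:7]([O-:4])C1.COC(=O)OC[C:8]#[CH:5]>>COC(=O)OC[C:8]1=[CH:5][O:4][N:7]2CCCC[C@@H:2]21`. On seeing these structures the forecaster thought of C2, N7 and O4 as a three-atom dipole that would add across the triple bond. The step drawn here, read from left to right, is a 1,3-dipolar cycloaddition of a nitrone to an alkyne. Partner A is `[O-:4][N+:7]1=[CH:2]CCCC1`, which bears C2, O4 and N7, and partner B is `[CH:5]#[C:8]COC(=O)OC`, which bears C5 and C8.

What do the drawings themselves settle? In partner A, C2 is doubly bonded to N7, and both atoms belong to a six-membered ring. N7 carries O4 and a formal positive charge, while O4 carries a formal negative one. In partner B, C5 is the terminal carbon of the triple bond, and C8 carries the methylene group with the carbonate on it. Two bonds form: C2-C8 and O4-C5. C2-N7 drops to a single bond, and the triple bond between C8 and C5 becomes a double bond. A new five-membered ring closes, fused to the six-membered ring of partner A.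

How high should the climb be? The forecaster judged the alkyne to be only weakly activated, with the carbonate-bearing methylene group as a mild inductive acceptor. It reasoned that the linear alkyne would have to bend. The forecaster thought the approach of C2 to the substituted carbon C8 would add some further cost. It concluded that the step would be more demanding than the addition of the same dipole to an alkene.

How long should the two new bonds be at the transition state? The forecaster reasoned that the nitrone carbon would press in on C8, and that the substituent at C8 would hold it back. The two distances should then be close to each other, with the carbon-carbon distance slightly the shorter.

Where on the path should the transition state lie? The forecaster reasoned that a strongly exothermic step would pull it toward the reactants. It thought the bending of the alkyne and the pyramidalizing of C2 would keep it from being truly early, and it concluded that the transition state would be central.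

What does the calculation make of the height? Energies need a footing first: unless the sentence names something else, read every energy as electronic energy at ωB97M-V/def2-TZVP on geometries from B3LYP-D3(BJ)/def2-SVP in the gas phase and every barrier as measured from the separated molecules. From one side of the arrow to the other, the calculation gives a -53.9 kcal/mol reaction energy in electronic energy between the separate, relaxed molecules of the two sides at ωB97M-V/def2-TZVP//B3LYP-D3(BJ)/def2-SVP in the gas phase. For the climb itself it gives an 8.1 kcal/mol barrier in electronic energy above the separated molecules at ωB97M-V/def2-TZVP//B3LYP-D3(BJ)/def2-SVP in the gas phase. The blind forecast of 18.0 kcal/mol for the barrier in electronic energy above the separated molecules at ωB97M-V/def2-TZVP//B3LYP-D3(BJ)/def2-SVP in the gas phase came out 9.9 kcal/mol too high.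

Next, the distances. The optimised structure has C2-C8 at 2.31 Å at the transition state. The forecast of 2.22 Å for C2-C8 came out 0.09 Å too short, which counts as a hit. For the bond to oxygen, the same structure has O4-C5 at 2.02 Å. The forecast of 2.28 Å for O4-C5 came out 0.26 Å too long. The finished ring has C2-C8 at 1.52 Å at the product end of the path and O4-C5 at 1.36 Å.

Which way does charge run between the partners? The frontier orbitals of the separate molecules open this question. Partner A has the HOMO of partner A at -5.6 eV at B3LYP-D3(BJ)/def2-SVP and the LUMO of partner A at -0.4 eV at B3LYP-D3(BJ)/def2-SVP. Partner B has the HOMO of partner B at -7.7 eV at B3LYP-D3(BJ)/def2-SVP and the LUMO of partner B at 0.3 eV at B3LYP-D3(BJ)/def2-SVP. The gap from the HOMO of partner B to the LUMO of partner A at B3LYP-D3(BJ)/def2-SVP, 7.3 eV, is larger than the gap from the HOMO of partner A to the LUMO of partner B at B3LYP-D3(BJ)/def2-SVP, 5.9 eV. For the charges themselves, and for the bonds below, the bond orders are of Wiberg's kind, in the IAO basis and the charges are IAO charges, at B3LYP-D3(BJ)/def2-SVP. Partner A has given up 0.09 e of charge at the transition state, and partner B has taken up 0.09 e of charge at the transition state. Atom by atom, the path starts with C8 with a charge of -0.07 e at the reactant end of the path and reaches C8 with a charge of -0.15 e at the transition state. On the other partner, it starts with O4 with a charge of -0.54 e at the reactant end of the path and reaches O4 with a charge of -0.42 e at the transition state.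

How far have the bonds come at the saddle point? The two new ones stand with C2-C8 with a bond order of 0.29 and O4-C5 with a bond order of 0.36. Among the bonds present from the start, the structure has C2-N7 with a bond order of 1.41, C8-C5 with a bond order of 2.48 and O4-N7 with a bond order of 1.20. C2-C8 has covered 30% of the way to its product bond order, and O4-C5 has covered 31% of the way to its product bond order. O4-C5 and C2-C8 are about equally far along at the transition state, with a synchronicity of 0.97 at the transition state. The path has a single stage. The two forming bonds have made 30% of their change in bond order on average at the transition state. The blind forecast that the transition state would be central does not hold: this is an early transition state.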